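`C/[N:2]=[C:9](\c1ccccn1)[O:3][c:5]1ccccc1`

Two bonds have to change partners here, C5-O3 and C5-N2, in the step drawn as `C/[N:2]=[C:9](\c1ccccn1)[O:3][c:5]1ccccc1>>C[N:2]([C:9](c1ccccn1)=[O:3])[c:5]1ccccc1`. C5-N2 forms and C5-O3 breaks, so the phenyl ring travels through its carbon C5 from O3 to N2. Between these two atoms stands C9, which carries the pyridine ring, while N2 carries the methyl group. In the drawing, O3-C9 rises to a double bond and C9-N2 drops to a single bond. The step drawn here, read from left to right, is a Chapman rearrangement.

How high is the saddle point on the way? And is its height one number, or does it depend on the kind of energy quoted, on the level and on the medium?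

Unless something else is named, an energy here is an electronic energy at ωB97M-V/def2-TZVP on geometries from B3LYP-D3(BJ)/def2-SVP in the gas phase, and a barrier is counted from the reactant at its lowest located minimum. On that footing the step faces a barrier in electronic energy above the reactant at its lowest located minimum at ωB97M-V/def2-TZVP//B3LYP-D3(BJ)/def2-SVP in the gas phase that comes to 39.1 kcal/mol.

Zero-point energy is the vibrational energy that a molecule keeps even in its lowest vibrational state. With this term included, the calculation places a barrier in electronic energy with zero-point energy above the reactant at its lowest located minimum at ωB97M-V/def2-TZVP//B3LYP-D3(BJ)/def2-SVP in the gas phase that comes to 37.6 kcal/mol. The correction alone can also be stated: going from electronic energy to electronic energy with zero-point energy at B3LYP-D3(BJ)/def2-SVP in the gas phase lowers the barrier, counted from the reactant at its lowest located minimum, by 1.6 kcal/mol. The enthalpy scale brings a barrier in enthalpy above the reactant at its lowest located minimum at ωB97M-V/def2-TZVP//B3LYP-D3(BJ)/def2-SVP in the gas phase that comes to 37.5 kcal/mol. As a correction, going from electronic energy to enthalpy at B3LYP-D3(BJ)/def2-SVP in the gas phase lowers the barrier, counted from the reactant at its lowest located minimum, by 1.7 kcal/mol.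

Free energy comes next, and its first treatment gives a barrier in free energy (harmonic, 1 atm) above the reactant at its lowest located minimum at ωB97M-V/def2-TZVP//B3LYP-D3(BJ)/def2-SVP in the gas phase that comes to 39.0 kcal/mol. Stated as a shift, going from electronic energy to free energy (harmonic, 1 atm) at B3LYP-D3(BJ)/def2-SVP in the gas phase moves the barrier, counted from the reactant at its lowest located minimum, by 0.2 kcal/mol, which counts as about the same. The treatment of the low modes then enters, with a barrier in free energy (low modes after Grimme, 1 atm) above the reactant at its lowest located minimum at ωB97M-V/def2-TZVP//B3LYP-D3(BJ)/def2-SVP in the gas phase that comes to 38.1 kcal/mol. Changing the standard state brings the two remaining entries, a barrier in free energy (harmonic, 1 M) above the reactant at its lowest located minimum at ωB97M-V/def2-TZVP//B3LYP-D3(BJ)/def2-SVP in the gas phase that comes to 39.0 kcal/mol and a barrier in free energy (low modes after Grimme, 1 M) above the reactant at its lowest located minimum at ωB97M-V/def2-TZVP//B3LYP-D3(BJ)/def2-SVP in the gas phase that comes to 38.1 kcal/mol. On the same footing, going from electronic energy to free energy (harmonic, 1 M) at B3LYP-D3(BJ)/def2-SVP in the gas phase moves the barrier, counted from the reactant at its lowest located minimum, by 0.2 kcal/mol, which counts as about the same.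

What happens when the structures stay and the method of the energy changes? Keeping the structures of the saddle point and of the minima on both sides as B3LYP-D3(BJ)/def2-SVP gave them, the barrier in electronic energy above the reactant at its lowest located minimum in the gas phase is 39.1 kcal/mol at B3LYP-D3(BJ)/def2-SVP, 39.1 kcal/mol at B3LYP-D3(BJ)/6-31G(d), 42.8 kcal/mol at M06-2X/6-31G(d), 39.2 kcal/mol at ωB97X-D/def2-TZVP and 39.1 kcal/mol at ωB97M-V/def2-TZVP. Each of the other levels can also be set against the one that supplied the geometries. In the first comparison, going from B3LYP-D3(BJ)/def2-SVP to B3LYP-D3(BJ)/6-31G(d)//B3LYP-D3(BJ)/def2-SVP, in electronic energy in the gas phase, moves the barrier, counted from the reactant at its lowest located minimum, by 0.0 kcal/mol, which counts as about the same. In the second, going from B3LYP-D3(BJ)/def2-SVP to M06-2X/6-31G(d)//B3LYP-D3(BJ)/def2-SVP, in electronic energy in the gas phase, raises the barrier, counted from the reactant at its lowest located minimum, by 3.7 kcal/mol. In the third, going from B3LYP-D3(BJ)/def2-SVP to ωB97X-D/def2-TZVP//B3LYP-D3(BJ)/def2-SVP, in electronic energy in the gas phase, moves the barrier, counted from the reactant at its lowest located minimum, by 0.1 kcal/mol, which counts as about the same.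

The last thing varied is the medium. For the first solvent, going from the gas phase to a conductor-like polarizable continuum model of acetonitrile at B3LYP-D3(BJ)/def2-SVP, in electronic energy, lowers the barrier, counted from the reactant at its lowest located minimum, by 1.5 kcal/mol, and going from the gas phase to the SMD (solvation model based on density) continuum model of acetonitrile at B3LYP-D3(BJ)/def2-SVP, in electronic energy, lowers the barrier, counted from the reactant at its lowest located minimum, by 1.9 kcal/mol. For the second, going from the gas phase to a conductor-like polarizable continuum model of toluene at B3LYP-D3(BJ)/def2-SVP, in electronic energy, moves the barrier, counted from the reactant at its lowest located minimum, by 0.8 kcal/mol, which counts as about the same, and going from the gas phase to the SMD (solvation model based on density) continuum model of toluene at B3LYP-D3(BJ)/def2-SVP, in electronic energy, lowers the barrier, counted from the reactant at its lowest located minimum, by 1.4 kcal/mol.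

Where does the step lead once the saddle point is passed? The path shows a reaction energy of -18.2 kcal/mol in electronic energy between the minima at the two ends of the path at B3LYP-D3(BJ)/def2-SVP in the gas phase. The step has a reaction energy of -18.0 kcal/mol in electronic energy between the minima at the two ends of the path at ωB97M-V/def2-TZVP//B3LYP-D3(BJ)/def2-SVP in the gas phase.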